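`CC[C:1](=[CH2:8])[N-:9][N+:3]#[C:2]c1ccccc1`

The bonds to be made and broken lie among C1, C2, N3, N9 and C8 of this reaction: `CC[C:1](=[CH2:8])[N-:9][N+:3]#[C:2]c1ccccc1>>CC[C:1]1=[N:9][N:3]=[C:2](c2ccccc2)[CH2:8]1`.

As drawn, from left to right, this step is a 1,5-electrocyclisation of an N-vinyl nitrile imine.

What stands on the left? The reactant `[CH2:8]=[C:1](CC)[N-:9][N+:3]#[C:2]c1ccccc1` is an open chain with two formal charges, a positive one on N3 and a negative one on N9. N3 is triply bonded to C2. N9 is singly bonded to C1, and C1 is doubly bonded to C8, the methylene end of the chain.

What stands on the right? The product `CCC1=NN=C(c2ccccc2)C1` is a neutral molecule with a ring of five atoms, three of them carbon and two nitrogen. Both formal charges of the reactant are gone from the drawing.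

Which bond is new? C2-C8 forms, and this one bond joins the two ends of the chain and closes the ring.

Which bonds are gone? No pair of bonded atoms is parted in the drawing. The changes elsewhere are changes of multiplicity. C2-N3, triple in the reactant, is a double bond in the product. C1-C8 drops to a single bond. N9-C1 rises to a double bond.

What sits at the reacting atoms? C2 carries the phenyl group, C1 carries the ethyl group, and C8 carries two hydrogens in the reactant and in the product.

A single level serves throughout, B3LYP-D3(BJ)/def2-SVP in the gas phase, for geometries and harmonic frequencies too; the class is one in which one molecule becomes another; the two reaction energies told here are taken between the reactant and the product, each at its lowest located minimum, as the product side's energy less the reactant side's. The electronic reaction energy of this step, -40.3 kcal/mol, becomes -38.9 kcal/mol with zero-point energy: the correction amounts to +1.4 kcal/mol. The correction is a change in zero-point energy, the energy that every vibration keeps even at absolute zero: as many molecules leave as entered, and what changes is how stiff the vibrations are. Leaving the class aside and counting all 14,077 computed steps in which one molecule becomes another, none larger than 26 non-hydrogen atoms, around a median of 0.0 kcal/mol, four in five of the corrections lie from -0.9 kcal/mol to +1.8 kcal/mol; for a step whose class is not counted, that gives: the electronic reaction energy as it stands, margin 1.8 kcal/mol. For the 133 steps counted in this class alone the correction has a median of +1.5 kcal/mol and spans +1.2 kcal/mol to +1.7 kcal/mol in four cases of five; this step's own correction lies inside that range. To estimate the reaction energy with zero-point energy of a further step of this class, add 1.5 kcal/mol to its electronic reaction energy and allow 0.3 kcal/mol (how far that range reaches from its median); the margins told here describe the correction's spread, not the reaction energy's accuracy. This step by the coarser rule: -40.3 kcal/mol unchanged, against -38.9 kcal/mol from the calculation, a gap of 1.4 kcal/mol, inside that rule's margin of 1.8 kcal/mol. Worked with the class's median, -40.3 kcal/mol plus 1.5 kcal/mol comes to -38.8 kcal/mol, 0.1 kcal/mol from the computed -38.9 kcal/mol, inside the class's margin of 0.3 kcal/mol; here the class's rule comes nearer. This step's electronic reaction energy is better taken from ωB97M-V/def2-TZVP, which on the same geometries gives -51.6 kcal/mol.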